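What actually changes in this reaction, bond by bond: `COC(=O)[C:9](C#N)=[N+:2]=[N-:4].N#CC[CH:5]=[CH2:1]>>COC(=O)[C@:9]1(C#N)[N:2]=[N:4][CH2:1][C@@H:5]1CC#N`?

Two bonds have to be made: C9-C5 forms and N4-C1 forms. What has to be broken is one link in each of two double bonds: C9-N2 drops to a single bond and C5-C1 drops to a single bond. The labels tell you where each atom sits in the two molecules. As drawn, from left to right, this step is a 1,3-dipolar cycloaddition of a diazo compound to an alkene.

Take the diazo compound, `COC(=O)[C:9](C#N)=[N+:2]=[N-:4]`, from its carbon end. C9 carries three things: a methyl ester group, a cyano group and the double bond to N2. It has no hydrogen. N2 is the middle atom of the diazo unit and carries the formal positive charge; N4 is the terminal atom and carries the formal negative charge.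

Now the alkene, `N#CC[CH:5]=[CH2:1]`. Its double bond joins C5 and C1. C1 is the methylene end, with two hydrogens. C5 carries one hydrogen and a cyanomethyl group.

The new bonds fix the pairing: C9 goes to the substituted alkene carbon C5, and the terminal nitrogen N4 goes to the methylene end C1. N2 takes no new partner, and the bond between N2 and N4 is drawn double on both sides of the arrow, although the product as drawn carries neither formal charge.

In the product, `COC(=O)[C@:9]1(C#N)[N:2]=[N:4][CH2:1][C@@H:5]1CC#N`, the new ring has five atoms: C9, N2, N4, C1 and C5. C9 now carries the ester group, the cyano group, N2 and C5, and C5 carries its hydrogen, the cyanomethyl group, C9 and C1. Both are stereocentres as drawn.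

Both barriers are electronic energies in the gas phase, counted from the separated molecules, on geometries from B3LYP-D3(BJ)/def2-SVP. +4.3 kcal/mol: by so much this step's barrier moves from B3LYP-D3(BJ)/def2-SVP, 13.8 kcal/mol, to B3LYP-D3(BJ)/def2-TZVP, 18.1 kcal/mol. Its class, 633 steps computed alike, has a median of +2.9 kcal/mol for that change, with eight of ten from +2.1 kcal/mol to +4.3 kcal/mol: this step lies at the upper edge of that span. What to allow for on a next step of this class computed alike: 1.4 kcal/mol around the barrier at B3LYP-D3(BJ)/def2-SVP with the class's median added, as in eight of ten or more of these steps. On this step itself 13.8 kcal/mol with the median added gives 16.7 kcal/mol, 1.4 kcal/mol from the 18.1 kcal/mol at B3LYP-D3(BJ)/def2-TZVP: within that allowance.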